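`N#CC[C:2](CC#N)=[S+:9][O-:1].C[C:6]#[C:7]C=O`

What does this step build from its two molecules, and which bonds are new and which are gone on the product side?

The ring of five atoms in which the bonds change is C2, S9, O1, C6 and C7, joined into one molecule in `N#CC[C:2](CC#N)=[S+:9][O-:1].C[C:6]#[C:7]C=O>>C[C:6]1=[C:7](C=O)[C:2](CC#N)(CC#N)[S:9][O:1]1`.

The step drawn here, read from left to right, is a 1,3-dipolar cycloaddition of a sulfine (a thiocarbonyl oxide) to an alkyne.

On the left stands the sulfine `N#CC[C:2](CC#N)=[S+:9][O-:1]`: C2 is double-bonded to S9, which carries the formal positive charge, and O1 on S9 carries the formal negative one. Both substituents on C2 are cyanomethyl groups. Its partner is the alkyne `C[C:6]#[C:7]C=O`, whose triple bond is C7-C6. A methyl group stands on C6 and a formyl group on C7. On the right stands one neutral molecule, `C[C:6]1=[C:7](C=O)[C:2](CC#N)(CC#N)[S:9][O:1]1`, a five-membered ring in which sulfur and oxygen are neighbours. Two bonds are new: C2-C7 forms between the sulfine carbon and the alkyne carbon with the formyl group, and O1-C6 forms between the oxygen and the alkyne carbon with the methyl group. In the drawing, no bond breaks outright. C2-S9 drops to a single bond, and C7-C6 drops from a triple to a double bond. The formal charges on S9 and O1 are gone.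

Each reaction energy is the difference between the separate, relaxed molecules of the two sides: what the product side has, less what the reactant side has; in this class two molecules become one; the level is B3LYP-D3(BJ)/def2-SVP in the gas phase, for geometries and harmonic frequencies too. In electronic energy the reaction energy is -75.7 kcal/mol, with zero-point energy -71.4 kcal/mol: this step's correction comes to +4.3 kcal/mol. Zero-point energy is what vibrations hold even at absolute zero; one molecule made from two has more vibrations than the two had together. Across all classes, over 22,029 computed steps in which two molecules become one (none larger than 28 non-hydrogen atoms), the middle one of the corrections is +4.5 kcal/mol; four in five stay between +3.4 kcal/mol and +5.6 kcal/mol; without a class to go by, the estimate is the electronic reaction energy plus 4.5 kcal/mol, give or take 1.1 kcal/mol. That count is mostly of cycloadditions, though, and a whole class of any kind can lie outside its margin. Narrowed to this class (679 counted steps) the median correction is +4.3 kcal/mol and four in five fall between +3.8 kcal/mol and +4.8 kcal/mol; this step's own correction lies inside that range. The class's rule gives a further step's reaction energy with zero-point energy as its electronic reaction energy plus 4.3 kcal/mol, give or take 0.5 kcal/mol, that range's farthest reach from its median; it is the correction's spread that the margin measures: how accurate the reaction energy is at this level is another matter. Worked on this step, the rule by the count of molecules gives -71.2 kcal/mol; computed: -71.4 kcal/mol; 0.2 kcal/mol apart, inside the count's margin of 1.1 kcal/mol. The class's rule on this step: -75.7 kcal/mol plus 4.3 kcal/mol gives -71.4 kcal/mol, which is the computed value to the tenth; the nearer estimate is the class's. The def2-SVP basis is too small for the bonds of oxidised sulfur. On the same geometries the more reliable ωB97M-V/def2-TZVP gives this step an electronic reaction energy of -64.0 kcal/mol.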